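`C/[N:4]=[N+:6](\C)[N-:5]C(=O)C(F)(F)F.N#C[C:1](C#N)=[CH2:9]>>C[N:4]1[N:6](C)[N:5](C(=O)C(F)(F)F)[CH2:9][C:1]1(C#N)C#N`

`COC(=O)[N-:5]/[N+:6](C)=[N:4]/C.N#C[C:1](C#N)=[CH2:9]>>COC(=O)[N:5]1[N:6](C)[N:4](C)[C:1](C#N)(C#N)[CH2:9]1`

The two reactions shown share their class: either one, taken from left to right as drawn, is a 1,3-dipolar cycloaddition of an azimine to an alkene.

Same in both: the alkene, with two cyano groups on C1 and C9 as a methylene end, and the azimine chain N4, N6, N5, with one methyl group on N4 and one on N6. The left-hand side of each reaction is two separate molecules: that alkene and an azimine with a formal plus charge on N6 and a formal minus charge on N5. The right-hand side is one molecule with no formal charges, a five-membered ring of N4, N6, N5, C9 and C1. Two bonds form, N4-C1 and N5-C9, and these close the ring. N4-N6 drops to a single bond. C1-C9 drops to a single bond.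

Now the one change between the two. The trifluoroacetyl member has a trifluoroacetyl group on N5, and the methoxycarbonyl member has a methoxycarbonyl group there. Each group is bonded to N5 through its carbonyl carbon. Past that carbon, the trifluoroacetyl member carries a trifluoromethyl group and the methoxycarbonyl member a methoxy group. N5 is itself an atom whose bonds change, so the group sits on such an atom, on both sides. On the left, N5 is the chain end bearing the minus charge. On the right, the group is still on N5, now a ring atom bonded to C9.

Which member has the lower, that is the more negative, reaction energy is said only for differences above 1.0 kcal/mol; the four reaction energies are electronic energies, computed at B3LYP-D3(BJ)/def2-SVP; one definition serves both members: right-hand side less left-hand side, taken between the separate, relaxed molecules of the two sides; in the solvent model no structure is relaxed again: reactants and products stand as optimised in the gas phase.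

The reaction energies in the gas phase are -34.6 kcal/mol (the trifluoroacetyl member) and -38.4 kcal/mol (the methoxycarbonyl member); the two differ by 3.8 kcal/mol, with the methoxycarbonyl member the lower.

The trifluoroacetyl member has a reaction energy of -25.6 kcal/mol in a conductor-like polarizable continuum model of acetonitrile, the methoxycarbonyl member one of -29.6 kcal/mol, so that the methoxycarbonyl member lies 4.0 kcal/mol lower.

The methoxycarbonyl member's reaction energy less the trifluoroacetyl member's equals the energy of an exchange on paper, in which the methoxycarbonyl member's reaction runs forwards and the trifluoroacetyl member's backwards.

Between the gas phase and the conductor-like model of acetonitrile the shifts in reaction energy are +9.0 kcal/mol for the trifluoroacetyl member, +8.8 kcal/mol for the methoxycarbonyl member; with its sign, the difference is -3.8 kcal/mol before and -4.0 kcal/mol after the change, 0.2 kcal/mol apart.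

For this class the count runs over 289 pairs, which draw on 214 reactions: the median sizes are 6.1 kcal/mol for the shift of a reaction energy and 1.0 kcal/mol for the change of a difference; in eight pairs out of ten the change stays at 1.7 kcal/mol or less; 224 pairs can be ranked in the gas phase, and in the conductor-like model of acetonitrile the ranking is unchanged in 193, reversed in 1 and lost, as too close, in 30; this pair was itself counted.

For a pair of the class that was not counted, no correction is applied: the difference in the gas phase is taken over in the conductor-like model of acetonitrile, and eight times out of ten that misses by 1.7 kcal/mol or less; the ranking is kept in 193 of 224 ranked pairs; for a single reaction energy the median shift is 6.1 kcal/mol, two times the difference's 1.0 kcal/mol or more; the 1.7 kcal/mol reflects how the differences scatter, not how accurate the continuum model is.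

This pair: a change of 0.2 kcal/mol in the difference, within the 1.7 kcal/mol that covers eight pairs in ten; the methoxycarbonyl member stays the lower member, in the gas phase and in the conductor-like model of acetonitrile.

How often such an estimate holds was counted on some computed cases of the class; for further cases it may hold less often.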